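Student: How far does the barrier of this step differ from one level of theory to another?

Tutor: Let us begin with the ring of reacting atoms, and with the reaction as drawn: `CCC(=O)/[C:6](C)=[S+:7]/[O-:1].c1coc([C:2]#[CH:8])n1>>CCC(=O)[C@@:6]1(C)[S:7][O:1][CH:8]=[C:2]1c1ncco1`. At the saddle point, C6, S7, O1, C8 and C2 form a ring of five atoms. Two bonds form, C6-C2 and O1-C8. C6-S7 drops to a single bond. C2-C8 is drawn triple in the alkyne and double in the product. On the left, S7 carries a positive formal charge and O1 a negative one; on the right, neither atom carries a charge. The carbonyl group on C6 and the ring on C2 are drawn alike on both sides.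

The step drawn here, read from left to right, is a 1,3-dipolar cycloaddition of a sulfine (a thiocarbonyl oxide) to an alkyne. This sulfine has two forms, and this step starts from the one with the larger group on carbon across from the oxygen; its barrier and reaction energy count from that form alone.

The saddle point and the minima on both sides were optimised at B3LYP-D3(BJ)/def2-SVP in the gas phase. Every other level here is a single point on those structures. Two questions are open. What does each change of level do to the barrier? And what barrier stands at each level?

Unless something else is named, barriers are counted from the separated molecules and given in electronic energy, in the gas phase, at B3LYP-D3(BJ)/def2-SVP.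

Take the shifts first, and start with the two levels whose names open like that of the geometry's level. In electronic energy in the gas phase, the change from B3LYP-D3(BJ)/def2-SVP to B3LYP/6-31G(d)//B3LYP-D3(BJ)/def2-SVP raises the barrier, counted from the separated molecules, by 10.9 kcal/mol. The second of these has the basis set of all the levels still to come, and in electronic energy in the gas phase, the change from B3LYP-D3(BJ)/def2-SVP to B3LYP-D3(BJ)/def2-TZVP//B3LYP-D3(BJ)/def2-SVP raises the barrier, counted from the separated molecules, by 9.6 kcal/mol. With that basis set kept, three other names remain. For the first of them, in electronic energy in the gas phase, the change from B3LYP-D3(BJ)/def2-SVP to M06-2X/def2-TZVP//B3LYP-D3(BJ)/def2-SVP raises the barrier, counted from the separated molecules, by 12.5 kcal/mol. For the second, in electronic energy in the gas phase, the change from B3LYP-D3(BJ)/def2-SVP to PBE0-D3(BJ)/def2-TZVP//B3LYP-D3(BJ)/def2-SVP raises the barrier, counted from the separated molecules, by 8.7 kcal/mol. For the third, in electronic energy in the gas phase, the change from B3LYP-D3(BJ)/def2-SVP to ωB97M-V/def2-TZVP//B3LYP-D3(BJ)/def2-SVP raises the barrier, counted from the separated molecules, by 11.7 kcal/mol.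

Now the barriers themselves, in the same order, with the geometry's own level in front. One set of structures, the saddle point and the minima on both sides as optimised at B3LYP-D3(BJ)/def2-SVP, gives a barrier in electronic energy above the separated molecules in the gas phase of 10.4 kcal/mol at B3LYP-D3(BJ)/def2-SVP, 21.3 kcal/mol at B3LYP/6-31G(d), 20.0 kcal/mol at B3LYP-D3(BJ)/def2-TZVP, 22.9 kcal/mol at M06-2X/def2-TZVP, 19.1 kcal/mol at PBE0-D3(BJ)/def2-TZVP and 22.1 kcal/mol at ωB97M-V/def2-TZVP.

What about the energy of the whole step, from the separated molecules to the product? For the geometry's own level, the calculation has a reaction energy of -67.0 kcal/mol in electronic energy between the separate, relaxed molecules of the two sides at B3LYP-D3(BJ)/def2-SVP in the gas phase. Next in the order stands a reaction energy of -55.6 kcal/mol in electronic energy between the separate, relaxed molecules of the two sides at B3LYP/6-31G(d)//B3LYP-D3(BJ)/def2-SVP in the gas phase, and then comes a reaction energy of -47.9 kcal/mol in electronic energy between the separate, relaxed molecules of the two sides at B3LYP-D3(BJ)/def2-TZVP//B3LYP-D3(BJ)/def2-SVP in the gas phase. The remaining three are a reaction energy of -55.1 kcal/mol in electronic energy between the separate, relaxed molecules of the two sides at M06-2X/def2-TZVP//B3LYP-D3(BJ)/def2-SVP in the gas phase, a reaction energy of -56.5 kcal/mol in electronic energy between the separate, relaxed molecules of the two sides at PBE0-D3(BJ)/def2-TZVP//B3LYP-D3(BJ)/def2-SVP in the gas phase and a reaction energy of -56.2 kcal/mol in electronic energy between the separate, relaxed molecules of the two sides at ωB97M-V/def2-TZVP//B3LYP-D3(BJ)/def2-SVP in the gas phase.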